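`CC(=O)[CH:9]=[N+:7]=[N-:3].FC(F)(F)[C:6]#[CH:8]`

Two bonds have to be made, C9-C8 and N3-C6, and none has to be broken outright, as the labels in this reaction show: `CC(=O)[CH:9]=[N+:7]=[N-:3].FC(F)(F)[C:6]#[CH:8]>>CC(=O)[C@@H:9]1[N:7]=[N:3][C:6](C(F)(F)F)=[CH:8]1`. As drawn, from left to right, this step is a 1,3-dipolar cycloaddition of a diazo compound to an alkyne. The diazo compound `CC(=O)[CH:9]=[N+:7]=[N-:3]` is built around the chain C9, N7, N3. C9 carries one hydrogen and an acetyl group, N7 is drawn with a positive charge, and the end atom N3 is drawn with a negative charge. The alkyne `[CH:8]#[C:6]C(F)(F)F` has its triple bond between C6 and C8, with the trifluoromethyl group on C6 and a hydrogen on C8. The product `CC(=O)[C@H:9]1[CH:8]=[C:6](C(F)(F)F)[N:3]=[N:7]1` is one molecule with a ring of five atoms. On the product side, C9-N7 drops to a single bond, and C8-C6 is a double bond where the alkyne had a triple bond. Both nitrogens are drawn without charge. C9 has four single bonds, to N7, to C8, to the acetyl carbon and to a hydrogen, and it is drawn as a stereocentre of one definite hand. The trifluoromethyl group stands on the ring atom C6, which is bonded to N3, and the hydrogen on C8 sits on the ring between C6 and C9. A reaction energy is the difference between the separate, relaxed molecules of the two sides; the comparison is of electronic energies in the gas phase; one set of geometries, optimised at B3LYP-D3(BJ)/def2-SVP, serves both levels. From B3LYP-D3(BJ)/def2-SVP to B3LYP-D3(BJ)/def2-TZVP this step's reaction energy goes from -50.3 kcal/mol to -44.0 kcal/mol: the reaction energy shifts by +6.3 kcal/mol. For this class (479 counted steps), the median shift is +5.4 kcal/mol, with eight of ten between +4.5 kcal/mol and +7.5 kcal/mol; this step, one of those counted, lies inside that span. With a further step of this class in hand, the class's rule gives its reaction energy at B3LYP-D3(BJ)/def2-TZVP as the one at B3LYP-D3(BJ)/def2-SVP plus 5.4 kcal/mol, with a margin of 2.1 kcal/mol (how far the span above reaches from its median); the margin tells how well the one level can stand in for the other in this class, not how accurate either is. Applied to this step, the rule turns -50.3 kcal/mol into -44.9 kcal/mol (plus 5.4 kcal/mol); the value computed at B3LYP-D3(BJ)/def2-TZVP is -44.0 kcal/mol, 0.9 kcal/mol away, inside the margin. B3LYP-D3(BJ)/def2-TZVP puts this step's reaction energy too high: on the same geometries ωB97M-V/def2-TZVP gives -53.0 kcal/mol.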